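What happens to the atoms in this step, and how high is its barrier?

Start with what sits at the reacting atoms in the reaction as drawn, `C[C:4](=[S:9])[O:1][c:3]1ccccc1[N+](=O)[O-]>>C[C:4]([S:9][c:3]1ccccc1[N+](=O)[O-])=[O:1]`. In the reactant, C4 carries a methyl group, a double bond to S9 and a single bond to O1. S9 is terminal, bonded to C4 alone. O1 bridges C4 and C3, and C3 belongs to a six-membered benzene ring. The ring carbon next to C3 bears the nitro group.

As drawn, from left to right, this step is a 1,3 shift of an aryl group from oxygen to sulfur in O-aryl thiono compounds.

C3 changes its partner: the C3-O1 bond breaks and the C3-S9 bond forms. In the same step, the O1-C4 bond rises to a double bond and the C4-S9 bond drops to a single bond. New in the product are a terminal O1 double-bonded to C4 and a sulfur bridge, with S9 joining C4 to the ring at C3.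

Electronic energies in the gas phase, barriers from the reactant at its lowest located minimum; both levels on geometries from B3LYP-D3(BJ)/def2-SVP.

-1.6 kcal/mol: by so much this step's barrier moves from B3LYP-D3(BJ)/def2-SVP, 36.5 kcal/mol, to B3LYP-D3(BJ)/def2-TZVP, 34.9 kcal/mol.

The moves of 253 steps computed alike in its class have the median -2.3 kcal/mol; eight of ten are found in the span from -2.5 kcal/mol to -1.9 kcal/mol: this step lies over the upper end of that span.

Take what B3LYP-D3(BJ)/def2-SVP gives for the barrier of a next step computed alike, add the class's median, and the result estimates the B3LYP-D3(BJ)/def2-TZVP barrier within an allowance of 0.4 kcal/mol: no fewer than eight of ten counted steps lay within the allowance.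

Left as it stands, this step's 36.5 kcal/mol at B3LYP-D3(BJ)/def2-SVP lies 1.6 kcal/mol from its barrier at B3LYP-D3(BJ)/def2-TZVP; adding the median gives 34.2 kcal/mol and leaves 0.7 kcal/mol: outside the allowance.

This step belongs to the 253 steps counted.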